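`COC(=O)[C@H:5]1[CH2:1][C:8](=O)[O:4]1`

What does this four-membered ring come apart into, and which of its bonds are involved?

Start with the drawing: C5 carries a methyl ester group and one hydrogen, and its ring neighbour C1 is a methylene carbon: `COC(=O)[C@H:5]1[CH2:1][C:8](=O)[O:4]1>>COC(=O)[CH:5]=[CH2:1].O=[C:8]=[O:4]`.

The step drawn here, read from left to right, is a loss of carbon dioxide from a beta-lactone ([2+2] cycloreversion to an alkene).

On the left stands one molecule, a lactone whose ring runs from C5 through C1, C8 and O4 back to C5. C8 is the carbonyl carbon of the lactone, with a second oxygen doubly bonded to it outside the ring, and O4 is the ring oxygen. C5 is a stereocentre. On the right stand two molecules. One is methyl acrylate, in which C5 and C1 are the two alkene carbons and the ester group sits on C5. The other is carbon dioxide, made up of C8, O4 and the carbonyl oxygen. Two bonds break: C1-C8 and C5-O4. C1-C5 rises to a double bond, and O4-C8 rises to a double bond.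

Reaction energies are differences between the separate, relaxed molecules of the two sides; the geometries come from B3LYP-D3(BJ)/def2-SVP and stay the same at both levels; the comparison is of electronic energies in the gas phase.

For this step the calculation gives a reaction energy of -17.2 kcal/mol at B3LYP/def2-SVP and of -13.9 kcal/mol at B3LYP-D3(BJ)/def2-SVP; that is a shift of +3.3 kcal/mol.

In this class, with 172 steps counted, the shift has a median of +4.2 kcal/mol, eight of ten from +3.4 kcal/mol to +4.8 kcal/mol; among those counted, this step lies under that span.

For a further step of this class, add 4.2 kcal/mol to the value at B3LYP/def2-SVP, and the result estimates that step's reaction energy at B3LYP-D3(BJ)/def2-SVP; 0.8 kcal/mol is the margin (how far that span reaches from its median); that margin is on the change of level alone.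

This step by the rule: -17.2 kcal/mol plus 4.2 kcal/mol comes to -13.0 kcal/mol, where B3LYP-D3(BJ)/def2-SVP gives -13.9 kcal/mol, 0.9 kcal/mol away, outside the margin; taken over unchanged, the value at B3LYP/def2-SVP would lie 3.3 kcal/mol from the one at B3LYP-D3(BJ)/def2-SVP.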